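Read as drawn, the dipole `CC[CH:9]=[N+:4]=[N-:7]` carries an ethyl group and one hydrogen on its diazo carbon C9, which is joined through N4 to the terminal nitrogen N7. The alkene `C[C:6](C)=[CH2:5]` has two methyl groups on C6 and an unsubstituted methylene end at C5. In the product `CC[C@@H:9]1[N:4]=[N:7][C:6](C)(C)[CH2:5]1` the bonds C9-C5 and N7-C6 are new bonds. They close a ring in which N4 and N7 remain doubly bonded, while C6 has become a quaternary carbon next to nitrogen. At the saddle point the reacting atoms form a ring of five.

From these structures alone, the forecaster reasoned that an alkyl-substituted diazo compound and an alkene bearing only methyl groups are both rich in electrons, so that the orbital gap between them should be wide. It expected the barrier to lie above that of additions to electron-poor alkenes. The repulsion from the ethyl and methyl groups was expected to add only slightly to it. For the reaction energy, the forecaster argued that two pi bonds would be exchanged for two sigma bonds. It thought that the lost delocalisation of the diazo group and the closing of the ring would take back part of that gain, and that the step should still release considerable energy.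

A convention is needed for the energies: what follows is electronic energy at ωB97M-V/def2-TZVP on geometries from B3LYP-D3(BJ)/def2-SVP in the gas phase wherever nothing else is named, with each barrier counted from the separated molecules. For the saddle point the calculation finds a barrier in electronic energy above the separated molecules at ωB97M-V/def2-TZVP//B3LYP-D3(BJ)/def2-SVP in the gas phase that comes to 15.6 kcal/mol. Set against that number, the blind forecast of 23.0 kcal/mol for the barrier in electronic energy above the separated molecules at ωB97M-V/def2-TZVP//B3LYP-D3(BJ)/def2-SVP in the gas phase lies 7.4 kcal/mol over the calculated value. Across the whole step there is a reaction energy in electronic energy between the separate, relaxed molecules of the two sides at ωB97M-V/def2-TZVP//B3LYP-D3(BJ)/def2-SVP in the gas phase that comes to -42.6 kcal/mol. The blind forecast of -35.0 kcal/mol for the reaction energy in electronic energy between the separate, relaxed molecules of the two sides at ωB97M-V/def2-TZVP//B3LYP-D3(BJ)/def2-SVP in the gas phase lies 7.6 kcal/mol over the calculated value.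

The same saddle point can be quoted in other kinds of energy. Zero-point energy is the vibrational energy that a molecule keeps even in its lowest quantum state. With this term included one obtains a barrier in electronic energy with zero-point energy above the separated molecules at ωB97M-V/def2-TZVP//B3LYP-D3(BJ)/def2-SVP in the gas phase that comes to 17.0 kcal/mol. The next kind in the series yields a barrier in enthalpy above the separated molecules at ωB97M-V/def2-TZVP//B3LYP-D3(BJ)/def2-SVP in the gas phase that comes to 16.3 kcal/mol. The thermal and entropic terms then lead to a barrier in free energy (harmonic, 1 atm) above the separated molecules at ωB97M-V/def2-TZVP//B3LYP-D3(BJ)/def2-SVP in the gas phase that comes to 29.5 kcal/mol. Treating the low modes differently leaves a barrier in free energy (low modes after Grimme, 1 atm) above the separated molecules at ωB97M-V/def2-TZVP//B3LYP-D3(BJ)/def2-SVP in the gas phase that comes to 29.6 kcal/mol. A change of standard state results in a barrier in free energy (low modes after Grimme, 1 M) above the separated molecules at ωB97M-V/def2-TZVP//B3LYP-D3(BJ)/def2-SVP in the gas phase that comes to 27.7 kcal/mol.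

The starting point of the count remains. The two partners form a complex on their way to the saddle point, and from that zero the computed value is a barrier in electronic energy above the complex of the two partners at ωB97M-V/def2-TZVP//B3LYP-D3(BJ)/def2-SVP in the gas phase that comes to 18.8 kcal/mol.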